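In `C/C(=N\OC(=O)/[CH:7]=[CH:6]/c1ccccc1)c1nccs1.C1[CH:4]=[CH:2][CH:3]=[CH:1]1.FC(F)(F)c1cc(NC(=S)NC2CCCCC2)cc(C(F)(F)F)c1>>C/C(=N\OC(=O)[C@H:7]1[C@H:6](c2ccccc2)[C@@H:4]2C[C@H:1]1[CH:3]=[CH:2]2)c1nccs1.FC(F)(F)c1cc(NC(=S)NC2CCCCC2)cc(C(F)(F)F)c1`, the bonds that have to be made are C6-C4 and C7-C1. Nothing has to break outright: C7-C6 turns into a single bond, C4-C2 and C3-C1 each drop to a single bond, and C2-C3 rises to a double bond. As drawn, the step is a Diels-Alder reaction of an unsaturated carbonyl compound with a thiourea or squaramide beside it.

The two alkene carbons carry different groups. C6 bears the phenyl ring. C7 bears the carbonyl group, whose single-bonded oxygen is joined to a nitrogen, and that nitrogen is double-bonded to a carbon carrying a methyl group and a thiazole ring. In the cyclopentadiene, C4 and C1 are the two ring carbons flanking the methylene group. The aryl cyclohexyl thiourea appears unchanged on both sides of the drawn reaction, with no drawn bond to the substrate. With different groups on C6 and C7, do the two new bonds have the same length at the saddle point?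

In the optimised saddle point, C6-C4 at the saddle, 2.10 Å, is shorter than C7-C1, 2.29 Å. The product has C6-C4 of length 1.57 Å at the path's product end and C7-C1 measuring 1.57 Å at the path's end.

How far has each bond changed in the saddle-point structure? Here, bond orders are Wiberg values, from GFN2-xTB. The calculation assigns a bond order of 0.38 for C6-C4 in the transition state and a bond order of 0.26 for C7-C1. The alkene unit has a bond order of 1.39 for C7-C6. The three carbon-carbon bonds of the diene unit show a bond order of 1.42 for C4-C2, a bond order of 1.42 for C2-C3 and a bond order of 1.47 for C3-C1.

How high is the step, and where does it come out? Now to the energies: counting starts at the starting minimum, with gas-phase electronic energy; in that minimum the molecules lie together as a single complex. The neural network potential OrbMol v2 yielded energies and coordinates. The potential approximates ωB97M-V in def2-TZVPD. A small network taught on related steps at the potential's target DFT level corrected geometries and energies alike. The step carries an activation barrier of 18.3 kcal/mol. It closes with a -18.1 kcal/mol reaction energy from start to end of the path, where the products stay together as one complex. The barrier is counted from one arrangement and conformer of the partners, and a lower one may exist. Not drawn is a hydrogen bond at all three points, from a hydrogen on nitrogen of the aryl cyclohexyl thiourea to a carbonyl oxygen. A hydrogen bond that is not drawn joins another hydrogen on nitrogen of the aryl cyclohexyl thiourea to a carbonyl oxygen at all three points. The carbonyl group on the alkene lies under the diene (endo), and the other approach is not told here.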